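The forecaster thought of a cycloreversion: a four-membered ring that would open and expel carbon dioxide. The reactant is `C[C@@:7]1(C=O)[CH2:5][C:4](=O)[O:8]1`. C7 carries a methyl group and a formyl group, and it is the ring carbon bonded to O8. C5 is a methylene group between C7 and C4. C4 carries a carbonyl oxygen and is bonded to O8. C5-C4 and C7-O8 break, C5-C7 rises to a double bond, O8-C4 rises to a double bond, and the products are `C=C(C)C=O` and `O=C=O`.

Which of the two breaking bonds should stretch further at the saddle point? The forecaster reasoned that C7 would carry partial positive charge as the carbon-oxygen bond gave way. It reasoned that the methyl group would stabilise that charge and that the formyl group would tolerate it through conjugation with the developing double bond. It also expected the oxygen of the departing fragment to gain negative charge. The forecaster concluded that C7-O8 would run ahead of C5-C4 and would stand clearly longer at the saddle point.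

How far along the path should the saddle point lie? The forecaster pictured two closed-shell molecules as the products. It reasoned that the bonds would have stretched only partway toward cleavage. The forecaster concluded that the transition state would be central.

What should the barrier be? The forecaster reasoned that two strong sigma bonds would have to stretch while the new pi bonds were only partly developed at the saddle point. The forecaster argued that conjugation of the formyl group with the developing double bond would give some stabilisation. The forecaster inferred a barrier height from these considerations alone.

Now the geometry. The path starts from C5-C4 at 1.53 Å at the reactant end of the path and C7-O8 at 1.48 Å. The optimised saddle point has C5-C4 at 1.77 Å at the transition state. The forecast of 1.90 Å for C5-C4 is 0.13 Å longer than the calculated value and counts as a hit. Across the ring, the same structure has C7-O8 at 2.18 Å. The forecast of 2.05 Å for C7-O8 is 0.13 Å shorter than the calculated value and counts as a hit.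

Which motion carries the molecule across the saddle point? The calculation finds a single imaginary frequency of 772i cm-1. Of the stretching of the two breaking bonds in the imaginary mode, C5-C4 makes up 74%.

How far have the bonds come? By bond order is meant the Wiberg bond order in the IAO basis, by charge the IAO charge, at B3LYP-D3(BJ)/def2-SVP. The two breaking bonds show a C5-C4 bond order of 0.57 at the transition state and a C7-O8 bond order of 0.17. The remaining two ring bonds show a C5-C7 bond order of 1.26 and an O8-C4 bond order of 1.46. C5-C4 has covered 40% of the way to its product bond order, and C7-O8 has covered 81% of the way to its product bond order. The two breaking bonds have made 60% of their change in bond order on average, and the structure has a synchronicity of 0.66 at the transition state. The blind forecast that the transition state would be central does not hold: this is a late transition state.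

The energies come next. The level is PBE0-D3(BJ)/def2-SVP//B3LYP-D3(BJ)/def2-SVP in the gas phase and the energies are given in electronic energy, unless something else is named; a barrier is counted from the minimum at the reactant end of the path. The step has a reaction energy in electronic energy between the minima at the two ends of the path at PBE0-D3(BJ)/def2-SVP//B3LYP-D3(BJ)/def2-SVP in the gas phase that comes to -9.1 kcal/mol.

Continuum surroundings are the next question. Going from the gas phase to the SMD (solvation model based on density) continuum model of toluene at B3LYP-D3(BJ)/def2-SVP, in electronic energy, lowers the barrier, counted from the reactant at its lowest located minimum, by 1.2 kcal/mol. Going from the gas phase to the SMD (solvation model based on density) continuum model of acetonitrile at B3LYP-D3(BJ)/def2-SVP, in electronic energy, lowers the barrier, counted from the reactant at its lowest located minimum, by 2.5 kcal/mol.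

The height of the barrier in the gas phase is the last question. On the geometries optimised at B3LYP-D3(BJ)/def2-SVP, the saddle point's and those of the minima on both sides, the barrier in electronic energy above the minimum at the reactant end of the path in the gas phase comes to 34.6 kcal/mol at B3LYP-D3(BJ)/def2-SVP, 35.3 kcal/mol at B3LYP/6-31G(d), 34.5 kcal/mol at B3LYP-D3(BJ)/6-31G(d), 44.2 kcal/mol at M06-2X/6-31G(d) and 39.6 kcal/mol at PBE0-D3(BJ)/def2-SVP. The blind forecast of 37.0 kcal/mol for the barrier in electronic energy above the minimum at the reactant end of the path at PBE0-D3(BJ)/def2-SVP//B3LYP-D3(BJ)/def2-SVP in the gas phase lies 2.6 kcal/mol under the calculated value.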